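`CC(C)/[CH:4]=[S+:3]/[O-:1].CCS[CH:5]=[CH2:6]`

We begin with the ring in which the bonds change, five atoms in all: O1, S3, C4, C6 and C5. Here is the whole step on the board: `CC(C)/[CH:4]=[S+:3]/[O-:1].CCS[CH:5]=[CH2:6]>>CCS[C@@H:5]1[O:1][S:3][C@H:4](C(C)C)[CH2:6]1`. As drawn, from left to right, this step is a 1,3-dipolar cycloaddition of a sulfine (a thiocarbonyl oxide) to an alkene. This sulfine has two forms, and this step starts from the one with the larger group on carbon across from the oxygen; its barrier and reaction energy count from that form alone. Partner A is `CC(C)/[CH:4]=[S+:3]/[O-:1]`, which bears O1, S3 and C4, and partner B is `[CH2:6]=[CH:5]SCC`, which bears C5 and C6.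

Let us read the drawing atom by atom. Two bonds form, C4-C6 and O1-C5, and they close the ring. C4-S3 drops to a single bond, and C6-C5 drops to a single bond. C4 carries the isopropyl group and one hydrogen, C5 carries the ethylthio group, and C6 is a methylene end. The carbon with the isopropyl group therefore meets the methylene end, and the oxygen meets the carbon with the ethylthio group.

The bond orders are of Wiberg's kind, in the IAO basis and the charges are IAO charges, at B3LYP-D3(BJ)/def2-SVP. The structures leave several things open. Do both new bonds arise along one path, or does an intermediate stand between them? Which new bond has come further at the transition state? Which partner gives electrons to the other? How high is the climb, and where does the step end?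

Take the path itself. The path has a single stage. The transition state is endo, with ethylthio as its reference group.

What do the two new bonds look like there? The optimised structure has 2.02 Å for C4-C6 and 2.63 Å for O1-C5 at the transition state. The closed ring has C4-C6 measuring 1.55 Å at the product end of the path and O1-C5 measuring 1.41 Å.

How far has each new bond come? C4-C6 has made 51% of its change in bond order at the transition state, and O1-C5 has made 18% of its change in bond order. As for the sequence, along the path O1-C5 lags behind C4-C6. And the bonds that give way? The ring shows C4-S3 with a bond order of 1.24 at the transition state, C6-C5 with a bond order of 1.45 and S3-O1 with a bond order of 1.13. Where does this structure lie between the two ends? On average the two forming bonds stand at 34% of their change in bond order, and the transition state is early.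

Now the electrons: which way do they run? The gap from the HOMO of partner A to the LUMO of partner B at B3LYP-D3(BJ)/def2-SVP, 6.7 eV, is larger than the gap from the HOMO of partner B to the LUMO of partner A at B3LYP-D3(BJ)/def2-SVP, 3.9 eV. Following the charge itself, partner B has given up 0.20 e of charge at the transition state, and partner A has taken up 0.20 e of charge at the transition state.

That leaves the energy. What follows is electronic energy at ωB97X-D/def2-TZVP on geometries from B3LYP-D3(BJ)/def2-SVP in the gas phase, with each barrier counted from the separated molecules, wherever nothing else is named. For the climb itself, the barrier in electronic energy above the separated molecules in the gas phase, always with the saddle point and the minima on both sides as optimised at B3LYP-D3(BJ)/def2-SVP, comes to 7.2 kcal/mol at PBE0-D3(BJ)/def2-TZVP, 5.9 kcal/mol at ωB97X-D/def2-SVP and 14.5 kcal/mol at ωB97X-D/def2-TZVP. The step ends at the ring `CCS[C@H]1C[C@@H](C(C)C)SO1`, with a -32.3 kcal/mol reaction energy at ωB97X-D/def2-TZVP//B3LYP-D3(BJ)/def2-SVP in the gas phase, in electronic energy, between the separate, relaxed molecules of the two sides.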